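Begin at the reactant end of the path, before any bond has started to change. What do you have in front of you? One molecule, `CC(=O)OCc1cccc(C2=CC(=O)C(=O)O2)c1`, a five-membered ring joined to a benzene ring. Written out with labels on the reacting atoms, the whole step is `CC(=O)OCc1cccc([C:2]2=[CH:6][C:4](=[O:3])[C:10](=[O:9])[O:8]2)c1>>CC(=O)OCc1cccc([C:2]([CH:6]=[C:4]=[O:3])=[O:8])c1.[C-:10]#[O+:9]`. The step drawn here, read from left to right, is a loss of carbon monoxide from a furan-2,3-dione to an alpha-oxoketene.

Let me walk round the five-membered ring with you. C2 bears the benzene ring and is double-bonded to C6, which bears the one hydrogen of this ring. C6 is joined to C4, a carbonyl carbon with O3 on it. C4 is joined to C10, a second carbonyl carbon with O9 on it. C10 is joined to the ring oxygen O8, and O8 closes the ring back at C2. So the two carbonyl groups stand side by side, and C10 sits between C4 and O8. What about the rest of the molecule? On the benzene ring, meta to the attachment of C2, sits an acetoxymethyl group. None of its atoms is among the reacting atoms.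

Which bonds have to go? Look at C10: it leaves with O9 and nothing else, so both of its ring bonds are cut. O8-C10 breaks. C10-C4 breaks. Those are the two bonds that break, and no new bond forms between atoms that were apart.

What becomes of the other atoms? C10-O9 rises to a triple bond, the one of carbon monoxide, drawn with a formal minus charge on C10 and a formal plus charge on O9. O8 now has C2 as its one neighbour, and O8-C2 rises to a double bond, a ketone carbonyl on the benzene ring. C6-C2 drops to a single bond. C4-C6 rises to a double bond, and C6, C4 and O3 now make up the ketene unit. C4-O3 is drawn double on both sides of the arrow. The products as drawn are the alpha-oxoketene `CC(=O)OCc1cccc(C(=O)C=C=O)c1` and carbon monoxide `[C-]#[O+]`. The benzene ring and its acetoxymethyl group are drawn the same on both sides.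

At B3LYP-D3(BJ)/def2-SVP in the gas phase: electronic energies, counted from the minimum at the reactant end of the path; a bond's progress is the share made of its change in Wiberg bond order between the path's two ends. The barrier comes to 28.1 kcal/mol, the reaction energy to +18.6 kcal/mol. The saddle point has O8-C10 at 2.06 Å (bond order 0.26) and C10-C4 at 2.07 Å (bond order 0.36). 67%: so far, on the mean, the two breaking bonds have come at the saddle point; over 294 steps of the class, computed alike, the median is 68%, and the middle eight tenths run from 66% to 73%: this step lies at the lower edge of that span, within a point of its end. These steps split at their median reaction energy, +19.0 kcal/mol: the less uphill half has its saddle points at a median of 67%, the other half at 72%: in this class the bonds have come less far at the saddle points of the less uphill steps; this step is of the less uphill half. Three classes computed alike, in the order of their median reaction energies, each with that median and with the median of how far the bonds have come at its saddle points: 57 steps of the kind a 1,3-dipolar cycloaddition of an azomethine imine to an alkyne: -58.7 kcal/mol, 24%; 68 steps of the kind a [2+2] cycloaddition of two ketenes to a cyclobutane-1,3-dione: -27.8 kcal/mol, 39%; this step's own class, 294 steps: +19.0 kcal/mol, 68%. Over the steps of this step's class the bond in O8-C10's place is the further along at the saddle point in 80 of every 100, the one in C10-C4's place in 0; in 20 the two are level or no call can be made; in this step O8-C10 is the further along. Eight of ten or more of the steps of this step's class keep within 5 points of its median; allow for as much on a next step of the class; less far the less uphill that next step is.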